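How high is the barrier of this step, and on what does that number depend?

Let us start with the drawing, `N#Cc1cccc(-c2cccc[c:3]2[N+:9]#[C-:5])c1>>N#Cc1cccc(-c2cccc[c:3]2[C:5]#[N:9])c1`. C3 is a ring carbon and carries N9, which is triply bonded to C5, with a formal plus charge on N9 and a formal minus charge on C5. The ring carbon next to C3 carries a second benzene ring, and that ring holds a cyano group. The bond C3-C5 forms and C3-N9 breaks.

The step drawn here, read from left to right, is a rearrangement of an isocyanide to a nitrile.

The forecaster reasoned that the nitrile should lie lower because it has a true triple bond with carbon in its normal valence. It reasoned that the isocyanide carries separated formal charges and a carbene-like end carbon. It expected conjugation of the nitrile with the ring to add to the driving force. For the barrier, the forecaster pictured a bridged transition state with C3 partly bonded to both N9 and C5. It thought the pi system of the ring should help that bridge. It expected the neighbouring ring to hinder the bridged geometry and raise the barrier slightly.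

Now we need a convention. Barriers are counted from the reactant at its lowest located minimum; unless something else is named they are given in electronic energy, in the gas phase, at ωB97M-V/def2-TZVP//B3LYP-D3(BJ)/def2-SVP.

On this footing the calculation gives the step a barrier in electronic energy above the reactant at its lowest located minimum at ωB97M-V/def2-TZVP//B3LYP-D3(BJ)/def2-SVP in the gas phase that comes to 37.1 kcal/mol. The blind forecast of 37.0 kcal/mol for the barrier in electronic energy above the reactant at its lowest located minimum at ωB97M-V/def2-TZVP//B3LYP-D3(BJ)/def2-SVP in the gas phase lies 0.1 kcal/mol under the calculated value and counts as a hit.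

At the other end of the step, isocyanide and nitrile are separated by a reaction energy in electronic energy between the separate, relaxed molecules of the two sides at ωB97M-V/def2-TZVP//B3LYP-D3(BJ)/def2-SVP in the gas phase that comes to -19.9 kcal/mol. As for the driving force, the blind forecast of -23.0 kcal/mol for the reaction energy in electronic energy between the separate, relaxed molecules of the two sides at ωB97M-V/def2-TZVP//B3LYP-D3(BJ)/def2-SVP in the gas phase lies 3.1 kcal/mol under the calculated value.

You may also ask where the count begins. The path has a minimum of its own at the reactant end, and from there the calculation finds a barrier in electronic energy above the minimum at the reactant end of the path at ωB97M-V/def2-TZVP//B3LYP-D3(BJ)/def2-SVP in the gas phase that comes to 37.1 kcal/mol.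

Next, keep the geometries and vary the method: on the geometries optimised at B3LYP-D3(BJ)/def2-SVP, the saddle point's and those of the minima on both sides, the barrier in electronic energy above the reactant at its lowest located minimum in the gas phase comes to 42.1 kcal/mol at B3LYP-D3(BJ)/def2-SVP, 37.4 kcal/mol at M06-2X/6-311+G(d,p), 42.0 kcal/mol at ωB97X-D/def2-SVP, 39.0 kcal/mol at ωB97X-D/def2-TZVP and 37.1 kcal/mol at ωB97M-V/def2-TZVP.

Each of these can be set beside the level of the geometry itself. Take the Minnesota functional: in electronic energy in the gas phase, the change from B3LYP-D3(BJ)/def2-SVP to M06-2X/6-311+G(d,p)//B3LYP-D3(BJ)/def2-SVP lowers the barrier, counted from the reactant at its lowest located minimum, by 4.7 kcal/mol. For the triple-zeta basis, in electronic energy in the gas phase, the change from B3LYP-D3(BJ)/def2-SVP to ωB97X-D/def2-TZVP//B3LYP-D3(BJ)/def2-SVP lowers the barrier, counted from the reactant at its lowest located minimum, by 3.1 kcal/mol. The remaining comparison keeps the double-zeta basis: in electronic energy in the gas phase, the change from B3LYP-D3(BJ)/def2-SVP to ωB97X-D/def2-SVP//B3LYP-D3(BJ)/def2-SVP moves the barrier, counted from the reactant at its lowest located minimum, by 0.2 kcal/mol, which counts as about the same.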